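Let me read the drawing first. In `C[S:7][O:3][CH2:6][C:4]#[C:5]c1ccccc1Cl` a methyl group sits on S7, S7 sits on O3, and O3 sits on the methylene carbon C6. C6 is joined to C4, and C4 is triple-bonded to C5. C5 bears the aryl ring, here 2-chlorophenyl. I check the partner, `COC(=O)c1ccc([C:5]#[C:4][CH2:6][O:3][S:7]C)cc1`. Same chain, same sulfur, same oxygen. Only the ring differs: it is now 4-(methoxycarbonyl)phenyl. The varied group stands directly on C5, an atom that gains a bond.

What has to happen? I look at the product, `[CH2:6]=[C:4]=[C:5](c1ccccc1Cl)[S@@:7](C)=[O:3]`. C5-S7 forms. C6-O3 breaks. C5, C4 and C6 end up as an allene, and S7 keeps O3 through a double bond. The reacting atoms C5, C4, C6, O3 and S7 form a ring of five atoms at the transition state.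

What would one expect from the structures alone? The forecaster pictured sulfur as the electron-rich partner attacking C5. It expected C5 to take on some negative character. A para ester group should spread that charge through the ring's pi system. The forecaster reasoned that the 2-chlorophenyl ring would lack a conjugating acceptor. It thought the ortho chlorine might twist the ring partly out of conjugation. The inductive pull of chlorine should offset part of that and keep the gap in check. The forecaster expected the ester member to have the lower barrier by a real margin.

Barriers are counted from the minimum at the reactant end of the path; unless something else is named they are given in electronic energy, in the gas phase, at ωB97M-V/def2-TZVP//B3LYP-D3(BJ)/def2-SVP. The blind forecast that the 4-(methoxycarbonyl)phenyl member would have the lower barrier holds: the barrier in electronic energy above the minimum at the reactant end of the path at ωB97M-V/def2-TZVP//B3LYP-D3(BJ)/def2-SVP in the gas phase for the 2-chlorophenyl member, 23.8 kcal/mol, is higher than that for the 4-(methoxycarbonyl)phenyl member, 22.1 kcal/mol. As for the size of the gap, the blind forecast of 1.2 kcal/mol for the gap by which the 4-(methoxycarbonyl)phenyl member would lie below the other, both barriers taken in electronic energy above the minimum at the reactant end of the path at ωB97M-V/def2-TZVP//B3LYP-D3(BJ)/def2-SVP in the gas phase, came out 0.5 kcal/mol too small, which counts as a hit. In the calculation, the barrier in electronic energy above the minimum at the reactant end of the path at ωB97M-V/def2-TZVP//B3LYP-D3(BJ)/def2-SVP in the gas phase of the 4-(methoxycarbonyl)phenyl member lies 1.7 kcal/mol below that of the 2-chlorophenyl member.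

I turn to the transition states, one bond at a time. Charges are IAO charges and bond orders are Wiberg bond orders in the IAO basis, at B3LYP-D3(BJ)/def2-SVP. The group stands on C5. The bond to ask about is C5-S7, the one that forms there. C5-S7 at the transition state of the 2-chlorophenyl member, 2.37 Å, is longer than that bond at the transition state of the 4-(methoxycarbonyl)phenyl member, 2.29 Å. Now C6-O3, the bond that breaks at the other end of the ring. C6-O3 at the transition state of the 2-chlorophenyl member, 2.03 Å, is longer than that bond at the transition state of the 4-(methoxycarbonyl)phenyl member, 1.88 Å. I take the 4-(methoxycarbonyl)phenyl member alone for a moment. C5-S7 and C6-O3 are about equally far along at the transition state of the 4-(methoxycarbonyl)phenyl member. I place the saddle points on the path. The transition state is central in both members.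

Next, the charges on the atoms of the breaking bond. On C6, the charge on C6 at the transition state of the 2-chlorophenyl member, -0.17 e, is more negative than that at the transition state of the 4-(methoxycarbonyl)phenyl member, -0.14 e. For O3 I find O3 with a charge of -0.67 e at the transition state of the 2-chlorophenyl member, and O3 with a charge of -0.65 e at the transition state of the 4-(methoxycarbonyl)phenyl member. For the atoms of the forming bond, the two members are about the same in the charge on C5 and the charge on S7, all at the transition state.

Where does the step end? The reaction energy in electronic energy between the minima at the two ends of the path at ωB97M-V/def2-TZVP//B3LYP-D3(BJ)/def2-SVP in the gas phase for the 2-chlorophenyl member, -1.3 kcal/mol, and that for the 4-(methoxycarbonyl)phenyl member, -1.8 kcal/mol, are about the same.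

One question remains. Does the C5-S7 distance at the transition state go along with the barrier here?

In this pair the lower barrier in electronic energy above the minimum at the reactant end of the path at ωB97M-V/def2-TZVP//B3LYP-D3(BJ)/def2-SVP in the gas phase goes with the shorter C5-S7 distance at the transition state.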